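Start with the groups around the reacting atoms in `CO/[CH:7]=[CH:5]/[CH:4]=[CH:1]/C.C[C:3]#[C:8]C#N>>CO[C@@H:7]1[CH:5]=[CH:4][C@H:1](C)[C:8](C#N)=[C:3]1C`. A methoxy group sits on C7 and a methyl group on C1, the two ends of the diene, while C4 and C5 between them carry only hydrogen. On the alkyne, a methyl group sits on C3 and a cyano group on C8. As drawn, from left to right, this step is a Diels-Alder reaction with an alkyne as the dienophile.

Which bonds have to change? Read the product and you see that C1-C8 forms and C7-C3 forms. C4-C5 rises to a double bond, and C1-C4 and C5-C7 each drop to a single bond. C3 and C8, joined by a triple bond in the alkyne, are joined by a double bond in the product. Look at the neighbours now: the carbon bearing the methoxy group is bonded to C3, and the carbon bearing the cyano group is bonded to C1. At the saddle point, the reacting atoms form a ring of six atoms.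

So two questions are open for you. How high is the barrier? And how far does that number differ from level to level? The saddle point and the minima on both sides were optimised at B3LYP-D3(BJ)/def2-SVP, and each other level you meet today is a single point on those structures. The level is B3LYP-D3(BJ)/def2-SVP in the gas phase, the energies are given in electronic energy and a barrier is counted from the separated molecules, unless something else is named.

What does the geometry's own level say? For the saddle point, the calculation gives a barrier of 15.8 kcal/mol at B3LYP-D3(BJ)/def2-SVP in the gas phase, in electronic energy, above the separated molecules. The step as a whole comes with a -55.0 kcal/mol reaction energy at B3LYP-D3(BJ)/def2-SVP in the gas phase, in electronic energy, between the separate, relaxed molecules of the two sides.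

Now take M06-2X/6-31G(d). What do you get? The saddle point now stands at a barrier of 18.6 kcal/mol at M06-2X/6-31G(d)//B3LYP-D3(BJ)/def2-SVP in the gas phase, in electronic energy, above the separated molecules. For the whole step, this single point yields a -60.3 kcal/mol reaction energy at M06-2X/6-31G(d)//B3LYP-D3(BJ)/def2-SVP in the gas phase, in electronic energy, between the separate, relaxed molecules of the two sides. And the shift? With B3LYP-D3(BJ)/def2-SVP as the reference, M06-2X/6-31G(d)//B3LYP-D3(BJ)/def2-SVP gives a barrier, counted from the separated molecules, that is 2.8 kcal/mol higher, in electronic energy in the gas phase.

One level remains, M06-2X/def2-TZVP, which has another basis set. Its single point on the saddle point yields a barrier of 21.8 kcal/mol at M06-2X/def2-TZVP//B3LYP-D3(BJ)/def2-SVP in the gas phase, in electronic energy, above the separated molecules. The whole step comes with a -53.9 kcal/mol reaction energy at M06-2X/def2-TZVP//B3LYP-D3(BJ)/def2-SVP in the gas phase, in electronic energy, between the separate, relaxed molecules of the two sides. And the shift this time? With B3LYP-D3(BJ)/def2-SVP as the reference, M06-2X/def2-TZVP//B3LYP-D3(BJ)/def2-SVP gives a barrier, counted from the separated molecules, that is 6.0 kcal/mol higher, in electronic energy in the gas phase.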